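Notes to self, starting at the atoms that react. In `C[S:7]c1ccoc1`, S7 carries two carbon groups, a methyl group and a furan ring joined through a ring carbon, and no oxygen is drawn on it. The furan is a five-membered ring with one oxygen in it. In `[O:9]=[C:3]([O:4][OH:6])c1ccc(F)cc1`, C3 carries a double bond to O9, a single bond to O4, and an aryl ring. From O4 a peroxide link runs to O6, and O6 ends in H6. The aryl ring is a six-membered carbon ring with a fluorine atom para to the carbon group. As drawn, the whole step is `C[S:7]c1ccoc1.Fc1ccc([C:3](=[O:9])[O:4][OH:6])cc1>>C[S@:7](c1ccoc1)=[O:6].Fc1ccc([C:3]([OH:9])=[O:4])cc1`. The step drawn here, read from left to right, is an oxidation of a sulfide or thiophene at sulfur by a peracid.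

Now the account by labels. S7-O6 forms, a new bond from sulfur to the outer oxygen of the peroxide link. O6-O4 breaks, and the peroxide link is gone. O6-H6 breaks too, and H6-O9 forms, with H6 ending up on the oxygen that was drawn as the carbonyl oxygen. At the carbon, O4-C3 rises to a double bond and C3-O9 drops to a single bond. The methyl group, the furan ring, the aryl ring and the fluorine atom appear in none of these changes. What is new on the right: S7 now bears O6 beside its two carbon groups, and `C[S@@:7](=[O:6])c1ccoc1` is drawn with a defined configuration at sulfur. The other product, `[O:4]=[C:3]([OH:9])c1ccc(F)cc1`, is a carboxylic acid, with O4 as its carbonyl oxygen and O9 bearing the former H6.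

On geometries from B3LYP-D3(BJ)/def2-SVP throughout: electronic energies in the gas phase, with barriers from the separated molecules. This step's barrier reads 3.7 kcal/mol at B3LYP-D3(BJ)/def2-SVP and 4.2 kcal/mol at B3LYP-D3(BJ)/def2-TZVP, a move by +0.5 kcal/mol. The class's own record, 68 steps computed alike: a median move of +0.6 kcal/mol, eight of ten from -0.5 kcal/mol to +2.1 kcal/mol: this step lies inside that span. A next step of this class computed alike: its barrier at B3LYP-D3(BJ)/def2-SVP plus the class's median, give or take 1.5 kcal/mol, is what to expect at B3LYP-D3(BJ)/def2-TZVP: it held in eight of ten or more of these steps. For this step the sum is 4.3 kcal/mol and the barrier at B3LYP-D3(BJ)/def2-TZVP 4.2 kcal/mol: 0.1 kcal/mol apart, within the allowance; taken as it is, the barrier at B3LYP-D3(BJ)/def2-SVP misses that at B3LYP-D3(BJ)/def2-TZVP by 0.5 kcal/mol; this step is itself among the 68 steps counted.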